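`N[NH:7][C:1](=O)[N:2]=[CH2:6]`

A carbonyl carbon, C1, carries two nitrogens, N2 and N7, in the reactant of this step: `N[NH:7][C:1](=O)[N:2]=[CH2:6]>>N[NH:7][CH2:6][N:2]=[C:1]=O`.

A class here gathers steps in which the same bonds change; in this step a carbon-nitrogen bond forms, a carbon-nitrogen bond breaks, a carbon-nitrogen single bond becomes a double bond and a carbon-nitrogen double bond becomes a single bond; its fellow members are steps that start from one molecule, from a public data set, recomputed here. In the steps of one class the same bonds change and the same ones share an atom; the members have at most 10 non-hydrogen atoms.

What else sits at the reacting atoms? N7 carries one hydrogen and an amino group. N2 has a double bond to C6, a methylene end with two hydrogens. The chain runs from the terminal amino group through N7 to C1, and from C1 through N2 to C6. The reactant is one open chain with no ring and no formal charge.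

Which bonds change? N7 with its amino group moves from C1 to C6: the N7-C1 bond breaks and the new N7-C6 bond forms in the same step. C6-N2 drops to a single bond, and C1-N2 rises to a double bond. At the saddle point the reacting atoms N7, C1, N2 and C6 form a ring of four atoms.

What is new in the product? It is an open-chain isocyanate: C1 now bears N2 and its oxygen, each by a double bond, and C6 is a methylene group between N2 and N7.

On geometries from B3LYP-D3(BJ)/def2-SVP throughout: electronic energies in the gas phase, with barriers from the minimum at the reactant end of the path.

From M06-2X/def2-TZVP to ωB97M-V/def2-TZVP this step's barrier goes from 49.6 kcal/mol to 48.4 kcal/mol: by -1.2 kcal/mol. For that change the class's median is -1.6 kcal/mol over 116 steps computed alike; eight of ten lie between -2.4 kcal/mol and -0.6 kcal/mol; this step lies inside that span. For a next step computed alike expect the barrier at ωB97M-V/def2-TZVP within 1.0 kcal/mol of its barrier at M06-2X/def2-TZVP plus the class's median: it held in eight of ten or more of these steps. With nothing added this step's barriers at M06-2X/def2-TZVP and at ωB97M-V/def2-TZVP lie 1.2 kcal/mol apart; the sum with the median, 48.0 kcal/mol, is 0.4 kcal/mol off, within the allowance. This step belongs to the 116 steps counted.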